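Let us put the reacting partners on the board: `[BH3-][NH3+]` and the ketone `N#Cc1ccc(C(=O)C2CC2)cc1`, with the whole step drawn as `[BH3-:5][NH3+:6].N#Cc1ccc([C:1](C2CC2)=[O:3])cc1>>[BH2:5][NH2:6].N#Cc1ccc([C@@H:1](C2CC2)[OH:3])cc1`. C1 carries a cyclopropyl ring and a 4-cyanophenyl ring, and O3 is its carbonyl oxygen. H5 sits on B5, and H6 sits on N6. Our second ketone is `[O:3]=[C:1](C1CC1)C1OCCO1`, where the cyclopropyl ring stays and a 1,3-dioxolan-2-yl group replaces the aryl ring. The change sits directly on C1, an atom that gains a bond. In both members H5 moves from B5 to C1 and H6 moves from N6 to O3, so H5-C1 and H6-O3 form while B5-H5 and H6-N6 break.

What should the change do? The forecaster reasoned that the barrier would depend on how electrophilic C1 is and on what stabilization the ketone gives up as C1 turns pyramidal. It thought the aryl ring would stabilize the planar ketone by conjugation, and it judged the distant cyano group to have a diluted effect. The forecaster expected the two ring oxygens to withdraw density from C1 and to offer no conjugation. It concluded that the 1,3-dioxolan-2-yl member would have the lower barrier and guessed a size for the gap.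

Barriers are counted from the separated molecules; unless something else is named they are given in electronic energy, in the gas phase, at ωB97M-V/def2-TZVP//B3LYP-D3(BJ)/def2-SVP. The blind forecast that the 1,3-dioxolan-2-yl member would have the lower barrier holds: the barrier in electronic energy above the separated molecules at ωB97M-V/def2-TZVP//B3LYP-D3(BJ)/def2-SVP in the gas phase for the 4-cyanophenyl member, 7.3 kcal/mol, is higher than that for the 1,3-dioxolan-2-yl member, 3.2 kcal/mol. As for the size of the gap, the blind forecast of 3.0 kcal/mol for the gap by which the 1,3-dioxolan-2-yl member would lie below the other, both barriers taken in electronic energy above the separated molecules at ωB97M-V/def2-TZVP//B3LYP-D3(BJ)/def2-SVP in the gas phase, came out 1.1 kcal/mol too small, which counts as a hit. Measured member against member, the barrier in electronic energy above the separated molecules at ωB97M-V/def2-TZVP//B3LYP-D3(BJ)/def2-SVP in the gas phase of the 4-cyanophenyl member lies 4.1 kcal/mol above that of the 1,3-dioxolan-2-yl member.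

Now we look inside the two transition states, and we fix our terms: bond orders are Wiberg bond orders in the IAO basis and charges are IAO charges, at B3LYP-D3(BJ)/def2-SVP. We start at C1, where the group was changed, with the pair B5-H5 and H5-C1. At the transition state of the 4-cyanophenyl member, B5-H5 and H5-C1 are about equally far along, and B5-H5 and H5-C1 are about equally far along at the transition state of the 1,3-dioxolan-2-yl member. Then we move to the pair around H6. H6-O3 and H6-N6 are about equally far along at the transition state of the 4-cyanophenyl member, and H6-O3 and H6-N6 are about equally far along at the transition state of the 1,3-dioxolan-2-yl member. Setting one pair against the other, B5-H5 is further along than H6-O3 at the transition state of the 4-cyanophenyl member, and B5-H5 is further along than H6-N6 at the transition state of the 4-cyanophenyl member.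

Next we read across the two members, where the two members are about the same in the share of its change in bond order that H6-O3 has made, the share of its change in bond order that H5-C1 has made, the share of its change in bond order that H6-N6 has made, the share of its change in bond order that B5-H5 has made, the charge on H6, the charge on N6, the charge on B5, the charge on H5, the charge on C1 and the charge on O3, all at the transition state. Where does the step end? The reaction energy in electronic energy between the separate, relaxed molecules of the two sides at ωB97M-V/def2-TZVP//B3LYP-D3(BJ)/def2-SVP in the gas phase for the 1,3-dioxolan-2-yl member, -22.8 kcal/mol, is lower than that for the 4-cyanophenyl member, -17.4 kcal/mol. One more pair of barriers closes the board: the barrier in electronic energy above the separated molecules at B3LYP-D3(BJ)/def2-SVP in the gas phase for the 4-cyanophenyl member, 2.2 kcal/mol, is higher than that for the 1,3-dioxolan-2-yl member, -3.6 kcal/mol.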